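Notes on one step, for later use. In `C=[C:7](C)[C:5](=O)[OH:2]` the reacting carbon C7 carries a methylene end through its double bond, plus a methyl group, and its third neighbour is C5, the carboxyl carbon. On C5 sits the hydroxyl oxygen O2, which holds H2. In `[O:6]=[C:3](O)O` the central carbon C3 bears two hydroxyl groups and the carbonyl oxygen O6.

Now read across to the products. C7-C3 forms and O6-H2 forms, while C5-C7 breaks and O2-H2 breaks. C5-O2 rises to a double bond and C3-O6 drops to a single bond. The carboxyl carbon leaves as `O=C=O`, and C3 ends up in `C=[C:7](C)[C:3](O)(O)[OH:6]` with three hydroxyl groups and C7 on it. The methyl group and the methylene end on C7 stay as drawn, and the two hydroxyl groups of `[O:6]=[C:3](O)O` stay on C3.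

C7, C3, O6, H2, O2 and C5 are the reacting atoms, and at the saddle point they form a ring of six atoms. That saddle point and the minima on both sides were optimised at B3LYP-D3(BJ)/def2-SVP, and every other level here is a single point on those geometries.

How high is the barrier of this exchange? How far does the number differ from level to level? What does the reaction energy come to at each level? Barriers are counted from the separated molecules; unless something else is named they are given in electronic energy, in the gas phase, at B3LYP-D3(BJ)/def2-SVP.

Shifts come now, the barriers behind them. Take M06-2X/def2-TZVP as the next level: set against B3LYP-D3(BJ)/def2-SVP, M06-2X/def2-TZVP//B3LYP-D3(BJ)/def2-SVP raises the barrier, counted from the separated molecules, by 8.4 kcal/mol, both in electronic energy in the gas phase. Then comes ωB97M-V/def2-TZVP, again as a single point: set against B3LYP-D3(BJ)/def2-SVP, ωB97M-V/def2-TZVP//B3LYP-D3(BJ)/def2-SVP raises the barrier, counted from the separated molecules, by 9.4 kcal/mol, both in electronic energy in the gas phase.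

Now the barriers themselves, with the geometry's own level at the head of the list. Keeping the structures of the saddle point and of the minima on both sides as B3LYP-D3(BJ)/def2-SVP gave them, the barrier in electronic energy above the separated molecules in the gas phase is 51.2 kcal/mol at B3LYP-D3(BJ)/def2-SVP, 59.5 kcal/mol at M06-2X/def2-TZVP and 60.6 kcal/mol at ωB97M-V/def2-TZVP.

The other end of the step is next: separated `C=C(C)C(O)(O)O` and `O=C=O` set against the separated reactants. The geometry's own level gives a reaction energy in electronic energy between the separate, relaxed molecules of the two sides at B3LYP-D3(BJ)/def2-SVP in the gas phase that comes to 6.2 kcal/mol. For the same two sides there is a reaction energy in electronic energy between the separate, relaxed molecules of the two sides at M06-2X/def2-TZVP//B3LYP-D3(BJ)/def2-SVP in the gas phase that comes to 3.2 kcal/mol. The remaining level has a reaction energy in electronic energy between the separate, relaxed molecules of the two sides at ωB97M-V/def2-TZVP//B3LYP-D3(BJ)/def2-SVP in the gas phase that comes to 3.7 kcal/mol.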